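In `[CH:3]#[N+:7][CH2-:6].CCO[C:4]1=[CH:9]CCCC1>>CCO[C@:4]12CCCC[C@H:9]1[CH:3]=[N:7][CH2:6]2`, the ethoxy group stands on C4, a ring carbon of the cyclohexene, and C9, its neighbour across the double bond, carries one hydrogen and a ring methylene. On the other partner, C3 is a terminal carbon with one hydrogen, triply bonded to N7, which bears the formal positive charge; C6 is a methylene end with the formal negative charge. C3-C9 forms and C6-C4 forms, while C9-C4 drops to a single bond and C3-N7 drops to a double bond. The product as drawn holds a five-membered ring fused to the six-membered carbocycle, with the ethoxy group on a ring-fusion carbon. The step drawn here, read from left to right, is a 1,3-dipolar cycloaddition of a nitrile ylide to an alkene.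

The saddle point and the minima on both sides were optimised at B3LYP-D3(BJ)/def2-SVP in the gas phase; each further level is a single point on those structures. How high is the barrier at the geometry's own level? What do the two further levels give, and how far does each stand from that value?

Here the level is B3LYP-D3(BJ)/def2-SVP in the gas phase, energies are told in electronic energy and a barrier is measured from the separated molecules, save where something else is named. The calculation gives a barrier that comes to 15.7 kcal/mol in electronic energy above the separated molecules at B3LYP-D3(BJ)/def2-SVP in the gas phase. The second level in the series yields a barrier that comes to 24.4 kcal/mol in electronic energy above the separated molecules at B3LYP/6-31G(d)//B3LYP-D3(BJ)/def2-SVP in the gas phase. The third level returns a barrier that comes to 19.3 kcal/mol in electronic energy above the separated molecules at ωB97M-V/def2-TZVP//B3LYP-D3(BJ)/def2-SVP in the gas phase.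

What of the two ends of the step? For the passage from the two reactants to the bicyclic product, the computed result is a reaction energy of -62.7 kcal/mol in electronic energy between the separate, relaxed molecules of the two sides at B3LYP-D3(BJ)/def2-SVP in the gas phase. The second level assigns the same step a reaction energy of -57.4 kcal/mol in electronic energy between the separate, relaxed molecules of the two sides at B3LYP/6-31G(d)//B3LYP-D3(BJ)/def2-SVP in the gas phase. The third level assigns it a reaction energy of -69.9 kcal/mol in electronic energy between the separate, relaxed molecules of the two sides at ωB97M-V/def2-TZVP//B3LYP-D3(BJ)/def2-SVP in the gas phase.

Now the barriers once again, each set against the geometry's own level and taken in the same order. From B3LYP-D3(BJ)/def2-SVP to B3LYP/6-31G(d)//B3LYP-D3(BJ)/def2-SVP the barrier, counted from the separated molecules, rises by 8.7 kcal/mol; both barriers are in electronic energy in the gas phase. For the third level, from B3LYP-D3(BJ)/def2-SVP to ωB97M-V/def2-TZVP//B3LYP-D3(BJ)/def2-SVP the barrier, counted from the separated molecules, rises by 3.6 kcal/mol; both barriers are in electronic energy in the gas phase.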